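`COC[N:5]=[N+:4]=[N-:7].CS(=O)(=O)/[CH:6]=[CH:2]/C`

We have two bonds to make, N5-C2 and N7-C6, and here is the step on the board as drawn: `COC[N:5]=[N+:4]=[N-:7].CS(=O)(=O)/[CH:6]=[CH:2]/C>>COC[N:5]1[N:4]=[N:7][C@H:6](S(C)(=O)=O)[C@H:2]1C`.

As drawn, from left to right, this step is a 1,3-dipolar cycloaddition of an azide to an alkene.

Let us read the structures slowly. N5 carries the methoxymethyl group, N4 stands in the middle of the three nitrogens with the formal positive charge, and N7 is the terminal nitrogen with the formal negative charge. On the alkene, C6 bears the methylsulfonyl group and C2 bears the methyl group. N5-C2 closes at one end of the chain of nitrogens and N7-C6 closes at the other. C2-C6 drops to a single bond, and N5-N4 drops to a single bond. The product is a ring of five atoms: N5, N4, N7, C6 and C2.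

At the saddle point the reacting atoms form a ring of five atoms. The calculation optimises that saddle point and the minima on both sides at B3LYP-D3(BJ)/def2-SVP, the geometry's own level. Every other level on our board is a single point on those same geometries. Our questions are plain ones. How high is the barrier at each level? How far apart do the numbers stand from one level to the next, for this one saddle point? And what is the reaction energy at each?

For the numbers that come, unless something else is named, barriers are counted from the separated molecules and given in electronic energy, in the gas phase, at B3LYP-D3(BJ)/def2-SVP.

We begin with the shifts, and with the level whose name differs from the geometry's own in the basis set alone. In electronic energy in the gas phase, the change from B3LYP-D3(BJ)/def2-SVP to B3LYP-D3(BJ)/def2-TZVP//B3LYP-D3(BJ)/def2-SVP raises the barrier, counted from the separated molecules, by 6.7 kcal/mol. Now we write up a level with a new name for both parts. In electronic energy in the gas phase, the change from B3LYP-D3(BJ)/def2-SVP to M06-2X/6-311+G(d,p)//B3LYP-D3(BJ)/def2-SVP raises the barrier, counted from the separated molecules, by 6.4 kcal/mol. The basis set stays for the next name on the board, and the functional is a new one again. In electronic energy in the gas phase, the change from B3LYP-D3(BJ)/def2-SVP to ωB97X-D/6-311+G(d,p)//B3LYP-D3(BJ)/def2-SVP raises the barrier, counted from the separated molecules, by 6.9 kcal/mol.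

With the shifts written down, we turn to the barriers themselves, in the same order of levels. In the calculation, one set of structures, the saddle point and the minima on both sides as optimised at B3LYP-D3(BJ)/def2-SVP, gives a barrier in electronic energy above the separated molecules in the gas phase of 7.6 kcal/mol at B3LYP-D3(BJ)/def2-SVP, 14.3 kcal/mol at B3LYP-D3(BJ)/def2-TZVP, 14.0 kcal/mol at M06-2X/6-311+G(d,p) and 14.5 kcal/mol at ωB97X-D/6-311+G(d,p).

Now the reaction energies, from the same structures and in the same order. We begin the column with a -35.8 kcal/mol reaction energy at B3LYP-D3(BJ)/def2-SVP in the gas phase, in electronic energy, between the separate, relaxed molecules of the two sides. Beneath it we write a -25.4 kcal/mol reaction energy at B3LYP-D3(BJ)/def2-TZVP//B3LYP-D3(BJ)/def2-SVP in the gas phase, in electronic energy, between the separate, relaxed molecules of the two sides. The third line of the column carries a -36.7 kcal/mol reaction energy at M06-2X/6-311+G(d,p)//B3LYP-D3(BJ)/def2-SVP in the gas phase, in electronic energy, between the separate, relaxed molecules of the two sides. The column closes with a -36.6 kcal/mol reaction energy at ωB97X-D/6-311+G(d,p)//B3LYP-D3(BJ)/def2-SVP in the gas phase, in electronic energy, between the separate, relaxed molecules of the two sides.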